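On the left of the step stands `c1coc([C:2]2=[CH:4][C@H:5]([B:8]3OCCO3)[CH:7]=[CH:3]2)c1`. Its boron atom B8 sits on C5, the one saturated carbon of the carbocycle, and also carries two oxygens. C5 is flanked by C4 and C7, double bonds join C2 to C4 and C3 to C7, and the furyl group stands on C2. On the right stands `c1coc([C:2]2=[CH:3][C@@H:7]([B:8]3OCCO3)[CH:5]=[CH:4]2)c1`, with B8 on C7 and with C5 unsaturated. The bond B8-C7 forms and B8-C5 breaks, while C5-C4 and C3-C2 rise to double bonds and C7-C3 and C2-C4 drop to single bonds.

As drawn, from left to right, this step is a [1,5]-sigmatropic shift of a boryl group around a cyclopentadiene ring. The two sides of this step are mirror images of one molecule, which a drawing without stereo marks does not show: the step is degenerate.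

The forecaster reasoned that the vacant orbital on boron could bridge C5 and C7 at the transition state. It reasoned that the two oxygens would donate into that orbital. The forecaster expected this donation to damp the bridging and push the barrier up. Moving boron from C5 to C7 should regenerate a structure identical in energy to the starting one.

Energies are given in electronic energy at ωB97M-V/def2-TZVP//B3LYP-D3(BJ)/def2-SVP in the gas phase and a barrier is counted from the reactant at its lowest located minimum, unless something else is named. The calculation arrives at a 14.3 kcal/mol barrier above the reactant at its lowest located minimum, in electronic energy at ωB97M-V/def2-TZVP//B3LYP-D3(BJ)/def2-SVP in the gas phase. The blind forecast of 17.0 kcal/mol for the barrier in electronic energy above the reactant at its lowest located minimum at ωB97M-V/def2-TZVP//B3LYP-D3(BJ)/def2-SVP in the gas phase was 2.7 kcal/mol too high.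

The reactant end of the path is a starting point of its own, and from there the same saddle point stands at a 13.4 kcal/mol barrier above the minimum at the reactant end of the path, in electronic energy at ωB97M-V/def2-TZVP//B3LYP-D3(BJ)/def2-SVP in the gas phase.

The choice of level is the next variable, with the geometries kept as they are. On the geometries optimised at B3LYP-D3(BJ)/def2-SVP, the saddle point's and those of the minima on both sides, the barrier in electronic energy above the reactant at its lowest located minimum in the gas phase comes to 14.2 kcal/mol at B3LYP-D3(BJ)/def2-SVP, 14.8 kcal/mol at B3LYP-D3(BJ)/6-31G(d), 15.9 kcal/mol at B3LYP-D3(BJ)/def2-TZVP, 13.0 kcal/mol at M06-2X/def2-TZVP and 14.3 kcal/mol at ωB97M-V/def2-TZVP. Each value can then be set against the level on which the geometries were optimised. For one change of basis set, in electronic energy in the gas phase, the change from B3LYP-D3(BJ)/def2-SVP to B3LYP-D3(BJ)/6-31G(d)//B3LYP-D3(BJ)/def2-SVP moves the barrier, counted from the reactant at its lowest located minimum, by 0.6 kcal/mol: the two values count as about the same. With a further basis set, in electronic energy in the gas phase, the change from B3LYP-D3(BJ)/def2-SVP to B3LYP-D3(BJ)/def2-TZVP//B3LYP-D3(BJ)/def2-SVP raises the barrier, counted from the reactant at its lowest located minimum, by 1.7 kcal/mol. With functional and basis set both changed, in electronic energy in the gas phase, the change from B3LYP-D3(BJ)/def2-SVP to M06-2X/def2-TZVP//B3LYP-D3(BJ)/def2-SVP lowers the barrier, counted from the reactant at its lowest located minimum, by 1.2 kcal/mol.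

The last comparison leaves the gas phase for continuum models of two solvents. Going from the gas phase to a conductor-like polarizable continuum model of acetonitrile at B3LYP-D3(BJ)/def2-SVP, in electronic energy, moves the barrier, counted from the reactant at its lowest located minimum, by 0.1 kcal/mol: the two values count as about the same; going from the gas phase to the SMD (solvation model based on density) continuum model of acetonitrile at B3LYP-D3(BJ)/def2-SVP, in electronic energy, moves the barrier, counted from the reactant at its lowest located minimum, by 0.2 kcal/mol: the two values count as about the same. The second solvent repeats the comparison with the same pair of models. Going from the gas phase to a conductor-like polarizable continuum model of toluene at B3LYP-D3(BJ)/def2-SVP, in electronic energy, moves the barrier, counted from the reactant at its lowest located minimum, by 0.1 kcal/mol: the two values count as about the same; going from the gas phase to the SMD (solvation model based on density) continuum model of toluene at B3LYP-D3(BJ)/def2-SVP, in electronic energy, moves the barrier, counted from the reactant at its lowest located minimum, by 0.2 kcal/mol: the two values count as about the same.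

There remains the place where the step leads. The geometry's own level has a reaction energy of -0.6 kcal/mol between the minima at the two ends of the path, in electronic energy at B3LYP-D3(BJ)/def2-SVP in the gas phase. The path ends on a reaction energy of -0.7 kcal/mol between the minima at the two ends of the path, in electronic energy at ωB97M-V/def2-TZVP//B3LYP-D3(BJ)/def2-SVP in the gas phase. The step closes with a reaction energy of 0.0 kcal/mol between the reactant and the product, each at its lowest located minimum, in electronic energy at ωB97M-V/def2-TZVP//B3LYP-D3(BJ)/def2-SVP in the gas phase. As for the energy balance of the step, the blind forecast of 0.0 kcal/mol for the reaction energy in electronic energy between the reactant and the product, each at its lowest located minimum at ωB97M-V/def2-TZVP//B3LYP-D3(BJ)/def2-SVP in the gas phase was exactly right, which counts as a hit.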